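`COC(=O)O[C:3]1=[C:8](C)[C@H:9]2CC[C@@H:7]1[C:2]2=[O:6]>>COC(=O)O[C:3]1=[CH:7]CC[CH:9]=[C:8]1C.[C-:2]#[O+:6]`

`CC(=O)[C:3]1=[C:8](C)[C@@H:9]2CC[C@H:7]1[C:2]2=[O:6]>>CC(=O)[C:3]1=[CH:7]CC[CH:9]=[C:8]1C.[C-:2]#[O+:6]`

The two reactions drawn here belong to one class: read from left to right, each is a cheletropic loss of carbon monoxide from a cyclic ketone to a diene.

The single change between the two structures stands on C3: the methoxycarbonyloxy member carries a methoxycarbonyloxy group there, bound through its oxygen, and the acetyl member carries an acetyl group, bound through its carbonyl carbon. The rest of the skeleton is common to both. Each reactant is a bridged bicyclic ketone whose bridgeheads, C7 and C9, are joined by three bridges: the carbonyl carbon C2, with O6 on it; the two alkene carbons C3 and C8, with a methyl group on C8; and two methylene carbons. In both members C9-C2 and C7-C2 break, and no new bond forms. C2 leaves with O6 as carbon monoxide, C2-O6 being drawn double in the ketone and triple in the product. In the remaining ring, C9-C8 rises to a double bond, C3-C7 rises to a double bond, and C8-C3 drops to a single bond. The varied group sits on C3, an atom bonded to the bridgehead C7, and so next to an atom with a breaking bond. Besides carbon monoxide, each member gives a six-membered ring diene that carries the varied group and the methyl group on neighbouring carbons.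

Either member's barrier starts from the reactant at its lowest located minimum; the level B3LYP-D3(BJ)/def2-SVP and the gas phase hold for every barrier here; which barrier is the lower is said only for gaps over 1.0 kcal/mol; one set of geometries, from B3LYP-D3(BJ)/def2-SVP, serves both kinds of energy, and the harmonic frequencies come from there too; the free energies are for 298.15 K, each molecule taken as an ideal gas at 1 atm.

For the methoxycarbonyloxy member the barrier in electronic energy is 35.6 kcal/mol, for the acetyl member it is 35.8 kcal/mol; the gap, 0.2 kcal/mol, is too close to call.

The methoxycarbonyloxy member's barrier stands at 31.7 kcal/mol and the acetyl member's at 32.9 kcal/mol in free energy, a gap of 1.2 kcal/mol with the methoxycarbonyloxy member as the lower.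

Between electronic energy and free energy the two barriers move by -3.9 kcal/mol (the methoxycarbonyloxy member) and -2.9 kcal/mol (the acetyl member); with its sign, as the acetyl member's barrier less the methoxycarbonyloxy member's, the gap reads +0.2 kcal/mol and then +1.2 kcal/mol: a move of 1.0 kcal/mol.

Over 320 counted pairs, made of 264 reactions of this class, 3.0 kcal/mol is the median size of a barrier's move and 0.3 kcal/mol that of a gap's; eight of ten gaps move by 0.8 kcal/mol or less; among the 131 pairs with a called gap in electronic energy the order is the same in free energy for 111, the other way round for none and too close to call for 20; this pair is one of those counted.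

Turning to a further pair of the class, take the gap in electronic energy as the estimate of the gap in free energy, usually to within 0.8 kcal/mol; a single barrier is another matter: its median move, 3.0 kcal/mol, is at least twice the gap's, 0.3 kcal/mol; these numbers leave aside how near the harmonic treatment comes to the truth.

This pair's gap moves by 1.0 kcal/mol, beyond the 0.8 kcal/mol that eight of ten keep; the order of the two is too close to call in electronic energy and called in free energy, with the methoxycarbonyloxy member the lower.

How often such an estimate holds was counted on some computed cases of the class; for further cases it may hold less often.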